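`c1ccc([C@@H:2]2[C:6](C3CC3)=[CH:7][CH2:5][N:3]=[N:4]2)cc1`

What happens to the loss of nitrogen from this ring when the cyclopropyl group on C6 is replaced by an oxazol-2-yl group?

Let us start with the drawing. The cyclopropyl reactant is `[CH:7]1=[C:6](C2CC2)[C@@H:2](c2ccccc2)[N:4]=[N:3][CH2:5]1`, a six-membered ring. N3 and N4 are joined by a double bond. C2 carries the phenyl group and is bonded to N4, while C5 is a methylene carbon bonded to N3. Between these two carbons lie C6 and C7, joined by a double bond, and the group we change sits on C6. The oxazol-2-yl reactant, `C1=C(c2ncco2)[C@@H](c2ccccc2)N=NC1`, differs in that group alone.

Now read the reaction: `c1ccc([C@@H:2]2[C:6](C3CC3)=[CH:7][CH2:5][N:3]=[N:4]2)cc1>>c1ccc(/[CH:2]=[C:6](/C2CC2)[CH:7]=[CH2:5])cc1.[N:4]#[N:3]`. Both C2-N4 and C5-N3 break and the ring gives up dinitrogen. C2-C6 rises to a double bond and so does C7-C5, while C6-C7 drops to a single bond and N3-N4 rises to a triple bond. The changed group therefore sits on a carbon that keeps all its neighbours, directly next to C2, an atom that loses a bond.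

Before any energy is looked at, here is a blind forecast from the structures. The forecaster reasoned that a group on C6 would act indirectly, through conjugation with the forming diene. It thought that the cyclopropyl group would help that diene only weakly. The forecaster expected the flat oxazol-2-yl ring to conjugate directly with the forming diene and to spread out the electron density of the transition state. The forecaster concluded that the oxazol-2-yl member would have the lower barrier, and it guessed a figure for the gap.

The level is ωB97M-V/def2-TZVP//B3LYP-D3(BJ)/def2-SVP in the gas phase and the energies are given in electronic energy, unless something else is named; a barrier is counted from the reactant at its lowest located minimum. On the direction, the blind forecast that the oxazol-2-yl member would have the lower barrier holds: the barrier in electronic energy above the reactant at its lowest located minimum at ωB97M-V/def2-TZVP//B3LYP-D3(BJ)/def2-SVP in the gas phase for the cyclopropyl member, 15.2 kcal/mol, is higher than that for the oxazol-2-yl member, 13.1 kcal/mol. The blind forecast of 2.0 kcal/mol for the gap by which the oxazol-2-yl member would lie below the other, both barriers taken in electronic energy above the reactant at its lowest located minimum at ωB97M-V/def2-TZVP//B3LYP-D3(BJ)/def2-SVP in the gas phase, came out 0.1 kcal/mol too small, which counts as a hit.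

In the calculation, the barrier in electronic energy above the reactant at its lowest located minimum at ωB97M-V/def2-TZVP//B3LYP-D3(BJ)/def2-SVP in the gas phase of the oxazol-2-yl member lies 2.1 kcal/mol below that of the cyclopropyl member. The level that supplied the geometries has its own pair of barriers. There the cyclopropyl member has a barrier for the cyclopropyl member of 10.7 kcal/mol in electronic energy above the reactant at its lowest located minimum at B3LYP-D3(BJ)/def2-SVP in the gas phase. The oxazol-2-yl member has a barrier for the oxazol-2-yl member of 9.7 kcal/mol in electronic energy above the reactant at its lowest located minimum at B3LYP-D3(BJ)/def2-SVP in the gas phase.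

Now the transition states. The bond orders are of Wiberg's kind, in the IAO basis and the charges are IAO charges, at B3LYP-D3(BJ)/def2-SVP. The transition state is early in both members. Take C2-N4 to start with, the breaking bond on the carbon next to C6. For that bond, C2-N4 at the transition state of the cyclopropyl member, 1.98 Å, is longer than that bond at the transition state of the oxazol-2-yl member, 1.89 Å. C5-N3 is the next bond to ask about, with C7 standing between C6 and C5. C5-N3 at the transition state of the oxazol-2-yl member, 1.80 Å, is longer than that bond at the transition state of the cyclopropyl member, 1.74 Å. Within the cyclopropyl member, C2-N4 at the transition state of the cyclopropyl member, 1.98 Å, is longer than C5-N3, 1.74 Å. Within the oxazol-2-yl member, C2-N4 at the transition state of the oxazol-2-yl member, 1.89 Å, is longer than C5-N3, 1.80 Å, and at the transition state of the oxazol-2-yl member, C2-N4 and C5-N3 are about equally far along.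

The reacting carbon next to C6 is C2, and the charge on C2 at the transition state of the cyclopropyl member, -0.11 e, is more negative than that at the transition state of the oxazol-2-yl member, -0.08 e. On the other reacting atoms, the two members are about the same in the charge on C5, the charge on N3 and the charge on N4, all at the transition state. On the product side, the reaction energy in electronic energy between the separate, relaxed molecules of the two sides at ωB97M-V/def2-TZVP//B3LYP-D3(BJ)/def2-SVP in the gas phase for the cyclopropyl member, -35.7 kcal/mol, and that for the oxazol-2-yl member, -34.7 kcal/mol, are about the same.

Does the C2-N4 distance at the transition state go along with the barrier here?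

In this pair the lower barrier in electronic energy above the reactant at its lowest located minimum at ωB97M-V/def2-TZVP//B3LYP-D3(BJ)/def2-SVP in the gas phase goes with the shorter C2-N4 distance at the transition state.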